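The bonds at issue in `N#C[C:6]1=[C:3](c2ccccc2)[O:9][C:10](=[O:4])[C:1]1=[O:8]>>N#C[C:6]([C:3](c1ccccc1)=[O:9])=[C:1]=[O:8].[C-:10]#[O+:4]` are O9-C10 and C10-C1, and both of them break. The reactant has a five-membered ring of C6, C3, O9, C10 and C1, with a cyano group on C6, a phenyl group on C3 and the oxygen O8 on C1. C10 is the carbon between the ring oxygen O9 and C1, and it carries O4. With both of its ring bonds gone, C10 departs with O4 as a separate molecule, and the ring is open. C10-O4, drawn double in the reactant, is drawn triple in the product. O9-C3 rises to a double bond, C6-C3 drops to a single bond, and C1-C6 rises to a double bond. The step drawn here, read from left to right, is a loss of carbon monoxide from a furan-2,3-dione to an alpha-oxoketene.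

The saddle point and the minima on both sides were optimised at B3LYP-D3(BJ)/def2-SVP, and every other level named below is a single point on those structures. How high does the saddle point stand above the reactant? And how far does that figure differ from level to level?

Energies are given in electronic energy at B3LYP-D3(BJ)/def2-SVP in the gas phase and a barrier is counted from the reactant at its lowest located minimum, unless something else is named. The calculation finds a barrier of 32.8 kcal/mol above the reactant at its lowest located minimum, in electronic energy at B3LYP-D3(BJ)/def2-SVP in the gas phase. One single point keeps the functional and changes the basis set. It yields a barrier of 31.3 kcal/mol above the reactant at its lowest located minimum, in electronic energy at B3LYP-D3(BJ)/6-31G(d)//B3LYP-D3(BJ)/def2-SVP in the gas phase. Two further levels differ from the level of the optimisation in both functional and basis set. The first of them yields a barrier of 30.8 kcal/mol above the reactant at its lowest located minimum, in electronic energy at M06-2X/def2-TZVP//B3LYP-D3(BJ)/def2-SVP in the gas phase. The second of them yields a barrier of 36.7 kcal/mol above the reactant at its lowest located minimum, in electronic energy at PBE0-D3(BJ)/def2-TZVP//B3LYP-D3(BJ)/def2-SVP in the gas phase.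

Now the reaction energies, taken in the same sequence of levels. The step as drawn has a reaction energy that comes to 27.2 kcal/mol between the separate, relaxed molecules of the two sides, in electronic energy at B3LYP-D3(BJ)/def2-SVP in the gas phase. The single point with the changed basis set yields a reaction energy that comes to 26.8 kcal/mol between the separate, relaxed molecules of the two sides, in electronic energy at B3LYP-D3(BJ)/6-31G(d)//B3LYP-D3(BJ)/def2-SVP in the gas phase. The first of the two further levels yields a reaction energy that comes to 18.3 kcal/mol between the separate, relaxed molecules of the two sides, in electronic energy at M06-2X/def2-TZVP//B3LYP-D3(BJ)/def2-SVP in the gas phase. The second of them yields a reaction energy that comes to 29.5 kcal/mol between the separate, relaxed molecules of the two sides, in electronic energy at PBE0-D3(BJ)/def2-TZVP//B3LYP-D3(BJ)/def2-SVP in the gas phase.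

What remains is the size of each shift in the barrier against the level of the optimisation, again in the same sequence. For the changed basis set, set against B3LYP-D3(BJ)/def2-SVP, B3LYP-D3(BJ)/6-31G(d)//B3LYP-D3(BJ)/def2-SVP lowers the barrier, counted from the reactant at its lowest located minimum, by 1.5 kcal/mol; both barriers are in electronic energy in the gas phase. For the first of the two further levels, set against B3LYP-D3(BJ)/def2-SVP, M06-2X/def2-TZVP//B3LYP-D3(BJ)/def2-SVP lowers the barrier, counted from the reactant at its lowest located minimum, by 2.0 kcal/mol; both barriers are in electronic energy in the gas phase. For the second of them, set against B3LYP-D3(BJ)/def2-SVP, PBE0-D3(BJ)/def2-TZVP//B3LYP-D3(BJ)/def2-SVP raises the barrier, counted from the reactant at its lowest located minimum, by 3.9 kcal/mol; both barriers are in electronic energy in the gas phase.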